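Bonds to make and break, straight from `C[CH:2](C)[C:8](=O)[CH:6]=[N+:3]=[N-:9]>>C[CH:2](C)[CH:6]=[C:8]=O.[N:3]#[N:9]`: C2-C6 has to form, C2-C8 has to break, and C6-N3 has to break. The step drawn here, read from left to right, is a Wolff rearrangement.

Note to self on the reactant, `C[CH:2](C)[C:8](=O)[CH:6]=[N+:3]=[N-:9]`: it is a diazo ketone, neutral overall, with an open chain and no ring. C2 is the central carbon of an isopropyl group. It carries two methyl groups and one hydrogen, and its fourth bond goes to C8. C8 is the carbonyl carbon, with a double bond to oxygen and single bonds to C2 and C6. C6 is the diazo carbon: it carries one hydrogen, a single bond to C8 and, as drawn, a double bond to N3. N3 bears the formal plus charge, N9 bears the formal minus charge, and the two are joined by a drawn double bond.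

Now the changes. One molecule goes in and two come out. The isopropyl group moves from C8 to C6, attached through the same atom, C2, and its two methyl groups and its hydrogen stay on C2. C6 loses its bond to N3, and the N3-N9 unit departs as `[N:3]#[N:9]`, with N3-N9 rising to a triple bond. The other product, `C[CH:2](C)[CH:6]=[C:8]=O`, is a ketene. New in it are the C2-C6 bond and a double bond C8-C6, and C8 now bears two double bonds, one to C6 and one to oxygen.

Electronic energies in the gas phase, barriers from the reactant at its lowest located minimum; both levels on geometries from B3LYP-D3(BJ)/def2-SVP. From B3LYP-D3(BJ)/def2-SVP to B3LYP-D3(BJ)/def2-TZVP this step's barrier goes from 42.4 kcal/mol to 37.4 kcal/mol: by -5.0 kcal/mol. Eight of ten of the 97 steps of its class computed alike show a move between -6.3 kcal/mol and -4.9 kcal/mol, with a median of -5.7 kcal/mol: this step lies inside that span. A next step of this class computed alike: its barrier at B3LYP-D3(BJ)/def2-SVP plus the class's median, give or take 0.8 kcal/mol, is what to expect at B3LYP-D3(BJ)/def2-TZVP: it held in eight of ten or more of these steps. Held against this step: the sum, 36.7 kcal/mol, lies 0.7 kcal/mol from the barrier at B3LYP-D3(BJ)/def2-TZVP, 37.4 kcal/mol: inside the allowance.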